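Which bonds, named by their atom labels, have to be made and broken in `C[n:3]1[n:2][n:9][c:6](-c2ccccc2-c2cccc(Cl)c2)[n:8]1>>C[N-:3][N+:8]#[C:6]c1ccccc1-c1cccc(Cl)c1.[N:2]#[N:9]`?

The step drawn here, read from left to right, is a loss of dinitrogen from a 2-substituted tetrazole to a nitrile imine.

C6-N9 and N3-N2 break, and the drawing marks no bond as forming. Both broken bonds belong to the ring of the reactant, which opens at two places.

What does that ring look like before it opens? It has five members, four nitrogens and one carbon, in the sequence N3, N2, N9, C6, N8, with N8 closing back onto N3.

What sits on these atoms? N3 carries a methyl group. C6 carries a phenyl ring, and the ring position next to that link bears a second phenyl ring, with a chlorine meta to the link between the two rings. N2, N9 and N8 carry no substituent.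

What do the two products look like? N2 and N9 make up dinitrogen, drawn with a triple bond between them. The other product is an open chain, in which C6-N8 is drawn as a triple bond. In that chain, N3 has a formal negative charge and N8 a formal positive charge. C6 has two neighbours, N8 and the carbon of the phenyl ring.

The zero of every barrier is the reactant at its lowest located minimum; barriers are told in electronic energy, at B3LYP-D3(BJ)/def2-SVP; no structure was relaxed in a solvent model: each such model acts on the gas-phase geometries as they are. For this step a barrier of 41.4 kcal/mol in the gas phase stands beside one of 43.5 kcal/mol in a conductor-like polarizable continuum model of toluene: the change of medium shifts the barrier by +2.1 kcal/mol. Among the steps counted for the class, 274 in all, the median of the shifts is +1.7 kcal/mol, and +0.6 kcal/mol to +2.0 kcal/mol is the span of eight in ten; this step belongs to those counted and lies above that span. As for a further step of this class, its barrier in the gas phase plus 1.7 kcal/mol stands for the one in the conductor-like model of toluene, plus or minus 1.1 kcal/mol, the span's greatest distance from the median; what the margin covers is the shift's spread among the counted steps, not a model's error; with 1.1 kcal/mol of margin on 1.7 kcal/mol, eight cases of ten share the sign of the shift, while its size runs from +0.6 kcal/mol to +2.0 kcal/mol. This step's barrier by the rule is 41.4 kcal/mol plus 1.7 kcal/mol, which is 43.1 kcal/mol; the barrier computed in the conductor-like model of toluene is 43.5 kcal/mol, so that 0.4 kcal/mol lies between the two, inside the margin; with nothing added the gap would be 2.1 kcal/mol; a step past the span's end nearer the median may still be inside the margin, which goes by the longer side.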